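Okay, the drawing first. `c1cc(ccc1/C=C/C(=O)[O:5][C@@H:11]1[C@@H:9]([CH2:8]O)[O:4][C@H:7]([C@@H:6]([C@H:10]1[OH:1])[OH:12])[O:3][C@@H]1c2c(c(C)c(CCO)c(C)c2)C(=O)[C@H]1C)O` Start at the hydroxyethyl arm on the benzene ring, pass the methyl groups flanking it, and step into the fused indanone part, whose ketone carbon sits beside a methyl-bearing carbon. The next carbon along carries O3, and O3 ties this whole aglycone to C7 of the sugar. C7 is the ring carbon bonded to both O3 and ring oxygen O4. No bond forms or breaks: this is a tetrahydropyran ring moving out of its chair. The moving part is that ring, C7-C6-C10-C11-C9-O4, with its decorations: hydroxyl O12 on C6, hydroxyl O1-H1 on C10, ester oxygen O5 on C11, which leads out through a hydroxycinnamoyl group to a phenol, and the hydroxymethyl carbon C8 on C9. Behind both energies and geometries stands a neural network potential, OrbMol v2.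

Before any number, the forecaster read the chair as the strained, inverted form of this sugar, with every ring substituent axial: O3, O1 and C8 in syn-axial contact on one face, O12 and O5 crowding the other. The forecaster credited some offsets: an axial O3 stabilised beside ring oxygen O4, and gas-phase hydrogen bonds from O1-H1 across the face to O3 or the oxygen on C8, and from the hydroxyl on O12 to ester oxygen O5. Leaving the chair, the forecaster reasoned, meant twisting through a half-chair-like geometry that eclipsed neighbouring bonds and broke at least one cross-ring hydrogen bond. An ordinary pyranose chair paid dearly for that, but here the release of axial crowding began early, so the forecaster pitched the barrier lower than normal. In the twist-boat the forecaster saw the groups on C9, C11 and C7 moving toward pseudo-equatorial positions, giving the cinnamate-type ester and the indanone aglycone room and letting neighbouring hydroxyls form new hydrogen bonds. The forecaster therefore called the end modestly downhill, with relief of crowding outweighing the lost stabilisation at O3 and the twist penalty, while the lost hydrogen bonds limited the gain.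

Now the calculation. A chair stands at the start and a boat-like form at the end. The chair is the one in which O3 on C7 is axial, O12 on C6 is axial, O1 on C10 is axial, O5 on C11 is axial and C8 on C9 is axial. The step ends short of the opposite chair, which was not computed. Whether this chair is the lower of the two was not computed. The potential was fitted to ωB97M-V with def2-TZVPD. In the chair the ring's puckering amplitude is 0.49 Å, at the saddle point 0.55 Å, in the boat-like form 0.76 Å. Keep an eye on H1 and ring oxygen O4 along the path. The contact H1···O4 reads 2.9 Å at the saddle point, against 3.3 Å in the chair and 2.2 Å in the boat-like form. Counting starts at the starting form, in gas-phase electronic energy. The path climbs to a saddle point 5.4 kcal/mol above the start. A single starting conformer underlies the barrier. On the barrier the forecaster offered 4.5 kcal/mol, which is 0.9 kcal/mol too low. The step ends 2.8 kcal/mol above its start. That leaves a return barrier of 2.6 kcal/mol. The guess for the end minus the start, -2.0 kcal/mol, proved 4.8 kcal/mol too low.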